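`ClC[C:9](CCl)=[O+:7][O-:8].[OH2:5]`

Look at what is on the page first. C9 carries two chloromethyl groups, so each chlorine sits on a carbon next to C9, and C9 also has a double bond to O7. O7 bears the formal positive charge and is joined to O8, which bears the formal negative charge. The other partner is one water molecule, with O5 and its hydrogen H5 as the reacting atoms; the second hydrogen takes no part as drawn. The reaction as drawn is `ClC[C:9](CCl)=[O+:7][O-:8].[OH2:5]>>ClC[C:9](CCl)([O:7][OH:8])[OH:5]`. As drawn, from left to right, this step is a gas-phase addition of the O-H bond of a single water or alcohol molecule across a carbonyl oxide.

Set the two sides against each other and the bookkeeping is short. Two bonds form, C9-O5 and O8-H5, and one breaks, O5-H5. C9-O7 drops to a single bond. H5 leaves O5 for O8, and the rest of the water lands on C9 as a hydroxyl group. On the product side C9 holds four single bonds, to the two chloromethyl groups, to O5 and to O7, and both formal charges are gone.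

Anyone planning around this step wants three things: the place of the transition state, the height of the climb, and the way the bonds move relative to each other. One note on the numbers: what follows is electronic energy at B3LYP-D3(BJ)/def2-SVP in the gas phase wherever nothing else is named, with each barrier counted from the complex of the two partners. For the bonds, by bond order is meant the Wiberg bond order in the IAO basis, by charge the IAO charge.

The atoms to watch are C9, O5, O8 and H5. Where on the path does the transition state lie? The transition state lies at 35% of the stretch of the path in which the bonds change. Judged by how far the bond changes have come, the transition state is early. At that spot, what do C9-O5, O8-H5 and O5-H5 look like? 35% into the stretch of the path in which the bonds change, the electronic energy at B3LYP-D3(BJ)/def2-SVP in the gas phase stands at 7.5 kcal/mol above the complex of the two partners; C9-O5 is 2.02 Å long (bond order 0.33), O8-H5 is 1.50 Å long (0.26), O5-H5 is 1.06 Å long (0.63).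

How high is the climb? The calculation puts it at a 7.5 kcal/mol barrier in electronic energy above the complex of the two partners at B3LYP-D3(BJ)/def2-SVP in the gas phase. Beside it stands a 7.4 kcal/mol barrier in electronic energy above the complex of the two partners at ωB97M-V/def2-TZVP//B3LYP-D3(BJ)/def2-SVP in the gas phase.

Now the hydrogen. Do O8-H5 and O5-H5 change together or one after the other? Along the path O8-H5 and O5-H5 change together. O8-H5 and O5-H5 are about equally far along at the transition state. Where does each of the three bonds reach half of its change? C9-O5 reaches half of its change at 47% of the stretch of the path in which the bonds change; O8-H5 reaches half of its change at 47% of that stretch; O5-H5 reaches half of its change at 47% of that stretch. Along the path the bonds change in one stage.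

Turn next to C9-O5, O8-H5 and O5-H5 on the other side of the transition state. 95% into the stretch of the path in which the bonds change, the electronic energy at B3LYP-D3(BJ)/def2-SVP in the gas phase stands at 30.9 kcal/mol below the complex of the two partners; C9-O5 is 1.45 Å long (bond order 0.94), O8-H5 is 0.98 Å long (0.79), O5-H5 is 1.79 Å long (0.08). The point at 95% of that stretch is not the path's end: its energy stands 4.2 kcal/mol above the minimum at the product end of the path. The whole step has a reaction energy in electronic energy between the minima at the two ends of the path at B3LYP-D3(BJ)/def2-SVP in the gas phase that comes to -35.1 kcal/mol.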